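Bonds to make and break in `O=C(C(F)(F)F)[C@H:1]1[CH:7]=[CH:6][CH2:4][C:8](=O)[O:5]1>>O=[C:8]=[O:5].O=C(C(F)(F)F)/[CH:1]=[CH:7]\[CH:6]=[CH2:4]`: C4-C8 and C1-O5 break, C4-C6 rises to a double bond, C7-C1 rises to a double bond, O5-C8 rises to a double bond, and C6-C7 drops to a single bond. The step drawn here, read from left to right, is a retro-hetero-Diels-Alder loss of carbon dioxide from a 3,6-dihydro-2-pyranone to a diene.

Note to self on the reactant, `O=[C:8]1[CH2:4][CH:6]=[CH:7][C@H:1](C(=O)C(F)(F)F)[O:5]1`: one six-membered ring, atoms in the order C1, C7, C6, C4, C8, O5. C8 is the carbonyl carbon of a cyclic ester: it carries a doubly bonded oxygen outside the ring and is joined to the ring oxygen O5 and to the methylene carbon C4. C6 and C7 are the two alkene carbons of the ring, with C6 attached to C4 and C7 attached to C1. C1 is the stereocentre, and it bears a hydrogen, O5, C7 and a trifluoroacetyl group, whose ketone carbon is attached directly to C1. C4 bears two hydrogens, C6 and C7 one each, so the trifluoroacetyl group is the single substituent on the ring. Its ketone carbon-oxygen bond and its carbon-fluorine bonds stand outside the list of bonds that change.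

Carbon dioxide, `O=[C:8]=[O:5]`, is C8 flanked by O5 and the old carbonyl oxygen, each doubly bonded to it. The other product, `[CH2:4]=[CH:6]/[CH:7]=[CH:1]\C(=O)C(F)(F)F`, is an open-chain diene, with C1, C7, C6 and C4 as its four-carbon chain. C4 is a terminal methylene, and C1 bears the trifluoroacetyl group and one hydrogen. The C1-C7 double bond is drawn cis, with the ketone carbon and C6 on the same side, and C1 is no stereocentre any more.

Barriers from the reactant at its lowest located minimum, in electronic energy, in the gas phase, on geometries optimised at B3LYP-D3(BJ)/def2-SVP. From B3LYP/def2-SVP to B3LYP-D3(BJ)/def2-SVP this step's barrier goes from 43.3 kcal/mol to 42.5 kcal/mol: by -0.8 kcal/mol. The 476 steps of its class computed alike show -1.0 kcal/mol in the median for that change, eight of ten between -1.7 kcal/mol and -0.1 kcal/mol: this step lies inside that span. A next step of this class computed alike: its barrier at B3LYP/def2-SVP plus the class's median, give or take 0.9 kcal/mol, is what to expect at B3LYP-D3(BJ)/def2-SVP: it held in eight of ten or more of these steps. Tried on this step: 42.3 kcal/mol expected, 42.5 kcal/mol found at B3LYP-D3(BJ)/def2-SVP: off by 0.2 kcal/mol, inside the allowance. On the same geometries the more reliable ωB97M-V/def2-TZVP gives this step a barrier of 50.6 kcal/mol.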